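`C/[N+:2]([O-:5])=[CH:4]/c1ccc(Cl)cc1.FC(F)[C:8]#[CH:6]`

Ring first: at the saddle point the reacting atoms N2, O5, C8, C6 and C4 form a ring of five atoms, in the step `C/[N+:2]([O-:5])=[CH:4]/c1ccc(Cl)cc1.FC(F)[C:8]#[CH:6]>>C[N:2]1[O:5][C:8](C(F)F)=[CH:6][C@@H:4]1c1ccc(Cl)cc1`. The step drawn here, read from left to right, is a 1,3-dipolar cycloaddition of a nitrone to an alkyne.

Reading the structures: N2 carries a methyl group and a formal plus charge, O5 carries a formal minus charge, and C4, double-bonded to N2, carries a hydrogen and the chlorophenyl ring. In the alkyne, C6 is the end with the hydrogen and C8 carries the difluoromethyl group. Two bonds form, C4-C6 and O5-C8. C4-N2 drops to a single bond. The triple bond C6-C8 ends as a double bond in the product, and the formal charges are gone there.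

The saddle point and the minima on both sides were optimised at B3LYP-D3(BJ)/def2-SVP, and every other level here is a single point on those geometries. For the energies, here the level is B3LYP-D3(BJ)/def2-SVP in the gas phase, energies are told in electronic energy and a barrier is measured from the separated molecules, save where something else is named. So what is open for this one saddle point? How high is the barrier for this pair, and how far does the number differ from level to level? And what about the reaction energy?

Shifts come first. The first level to take keeps the functional of the geometry's level and swaps the basis set. Going from B3LYP-D3(BJ)/def2-SVP to B3LYP-D3(BJ)/def2-TZVP//B3LYP-D3(BJ)/def2-SVP, in electronic energy in the gas phase, raises the barrier, counted from the separated molecules, by 5.0 kcal/mol. Next comes another functional on the basis set of the geometry's level. Going from B3LYP-D3(BJ)/def2-SVP to PBE0-D3(BJ)/def2-SVP//B3LYP-D3(BJ)/def2-SVP, in electronic energy in the gas phase, lowers the barrier, counted from the separated molecules, by 1.5 kcal/mol. Two single points remain. Going from B3LYP-D3(BJ)/def2-SVP to ωB97M-V/def2-TZVP//B3LYP-D3(BJ)/def2-SVP, in electronic energy in the gas phase, raises the barrier, counted from the separated molecules, by 3.9 kcal/mol. Then the last of them. Going from B3LYP-D3(BJ)/def2-SVP to ωB97X-D/def2-TZVP//B3LYP-D3(BJ)/def2-SVP, in electronic energy in the gas phase, raises the barrier, counted from the separated molecules, by 6.9 kcal/mol.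

Now the barriers themselves, in that same order of levels, with the geometry's own level in front. With the saddle point and the minima on both sides kept as optimised at B3LYP-D3(BJ)/def2-SVP, the barrier in electronic energy above the separated molecules in the gas phase comes to 7.8 kcal/mol at B3LYP-D3(BJ)/def2-SVP, 12.8 kcal/mol at B3LYP-D3(BJ)/def2-TZVP, 6.3 kcal/mol at PBE0-D3(BJ)/def2-SVP, 11.7 kcal/mol at ωB97M-V/def2-TZVP and 14.7 kcal/mol at ωB97X-D/def2-TZVP.

Last come the reaction energies, the product against the two reactants, again in the same order. For the geometry's own level the calculation has a -47.0 kcal/mol reaction energy at B3LYP-D3(BJ)/def2-SVP in the gas phase, in electronic energy, between the separate, relaxed molecules of the two sides. The swap of the basis set brings a -39.6 kcal/mol reaction energy at B3LYP-D3(BJ)/def2-TZVP//B3LYP-D3(BJ)/def2-SVP in the gas phase, in electronic energy, between the separate, relaxed molecules of the two sides. The second single point comes out with a -54.6 kcal/mol reaction energy at PBE0-D3(BJ)/def2-SVP//B3LYP-D3(BJ)/def2-SVP in the gas phase, in electronic energy, between the separate, relaxed molecules of the two sides. The third one has a -49.5 kcal/mol reaction energy at ωB97M-V/def2-TZVP//B3LYP-D3(BJ)/def2-SVP in the gas phase, in electronic energy, between the separate, relaxed molecules of the two sides. The fourth and final single point gives a -46.8 kcal/mol reaction energy at ωB97X-D/def2-TZVP//B3LYP-D3(BJ)/def2-SVP in the gas phase, in electronic energy, between the separate, relaxed molecules of the two sides.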